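The groups on and beside the reacting atoms can be read from the labelled reaction: `CC(=O)OC[C@@H]1[C@@H](C)[C@@H:8]2[CH:6]=[CH:5][C@H:4]1[C:9](=O)[O:1]2>>O=[C:9]=[O:1].CC(=O)OC[C@@H]1[C@@H](C)[CH:8]=[CH:6][CH:5]=[CH:4]1`. The step drawn here, read from left to right, is a retro-Diels-Alder loss of carbon dioxide from the bicyclic adduct of a 2-pyrone and an alkene. In the reactant, `CC(=O)OC[C@@H]1[C@@H](C)[C@@H:8]2[CH:6]=[CH:5][C@H:4]1[C:9](=O)[O:1]2`, C4 and C8 are the two bridgeheads, and each bears one hydrogen and no other substituent. C4 is bonded to the carbonyl carbon C9, to the alkene carbon C5 and to a ring carbon that carries an acetoxymethyl group, an acetate ester joined through a methylene. C8 is bonded to the lactone oxygen O1, to the alkene carbon C6 and to a ring carbon that carries a methyl group. These two substituted ring carbons are bonded to each other and make up a saturated bridge. The substituents therefore stand next to the bridgeheads and on neither of them. The second bridge is the alkene, C5 and C6, each with one hydrogen. The third is the lactone, C9 and O1, with a carbonyl oxygen on C9 and no substituent on O1.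

The two ends of the lactone bridge differ as drawn. At one end C4 is tied to carbon, and at the other C8 is tied to oxygen. The two bonds that break, C4-C9 and C8-O1, are therefore one carbon-carbon bond and one carbon-oxygen bond, and they are the bonds that hold the lactone bridge to the bicycle. C9 departs with O1 and the carbonyl oxygen, and these three atoms make up `O=[C:9]=[O:1]`, in which O1-C9 rises to a double bond. In the carbon skeleton left behind, C4-C5 rises to a double bond, C6-C8 rises to a double bond, and C5-C6 drops to a single bond. The drawing has no bond forming between atoms that were apart: each new double bond lies between atoms already joined. The alkene bridge and the saturated bridge share a six-membered carbocycle, and that ring passes into the product, `CC(=O)OC[C@@H]1[C@@H](C)[CH:8]=[CH:6][CH:5]=[CH:4]1`, a cyclohexadiene with its diene running through C4, C5, C6 and C8. The acetoxymethyl and methyl groups come through unchanged on their adjacent saturated ring carbons, the first beside C4 and the second beside C8.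

Energies are electronic, at B3LYP-D3(BJ)/def2-SVP in the gas phase, counted from the minimum at the reactant end of the path; how far a bond has come means the share made of its change in Wiberg bond order between the path's two ends. The step has a barrier of 31.5 kcal/mol and a reaction energy of -5.9 kcal/mol. The saddle point in numbers: C4-C9 1.78 Å (bond order 0.59) and C8-O1 2.22 Å (bond order 0.25). At the saddle point the two breaking bonds have come 55% of their way on the mean; its class, 246 steps computed alike, has a median of 54%, with eight of ten from 53% to 55%: this step lies at the upper edge of that span, within a point of its end. Of these steps the half with a reaction energy of -9.5 kcal/mol or under has its saddle points at a median of 54%, the other half at 54%: within a point of each other: in this class the two halves do not part; this step is of the less downhill half. Three classes, computed alike and ordered by their median reaction energies, each with that median and, behind it, the median of how far the bonds have come at its saddle points: a 1,3-dipolar cycloaddition of a nitrile oxide to an alkyne, 158 steps: -76.0 kcal/mol, 18%; this step's class, 246 steps: -9.5 kcal/mol, 54%; a [2,3]-sigmatropic rearrangement of a propargylic sulfenate to an allenyl sulfoxide, 78 steps: +4.1 kcal/mol, 50%. Over the steps of this step's class the bond in C4-C9's place is the further along at the saddle point in 0 of every 100, the one in C8-O1's place in 100; in 0 the two are level or no call can be made; in this step C8-O1 is the further along. In this step's class the bonds have come within one point of the class's median in eight of ten or more of the steps: so much to allow for on a next step of the class. At the more reliable ωB97M-V/def2-TZVP the median reaction energy for the [2,3]-sigmatropic rearrangement of a propargylic sulfenate to an allenyl sulfoxide would be about -4 kcal/mol in place of +4.1 kcal/mol, so over half of the steps counted for it are downhill, not uphill.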